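`CO[C:1]([O:2][CH2:9][C:6](OC(F)(F)F)=[CH2:4])=[CH2:8]`

The ring in which the bonds change has six atoms, C1, O2, C9, C6, C4 and C8 in that sequence around it, and at the transition state it is a boat. Note to self: this is one molecule reorganising, `C=C(COC(=C)OC)OC(F)(F)F`, and the labels are easiest to read off `CO[C:1]([O:2][CH2:9][C:6](OC(F)(F)F)=[CH2:4])=[CH2:8]`.

Walk along the chain. C1 carries a methoxy group and the oxygen O2, and a double bond joins it to the terminal methylene carbon C8. O2 is bonded to the methylene carbon C9, and C9 is bonded to C6. C6 carries a trifluoromethoxy group, and a double bond joins it to a second terminal methylene carbon, C4. The chain C8, C1, O2, C9, C6, C4 has a methylene carbon at each end, and those two ends are the atoms that meet. Substituents on the ring atoms: the methoxy group stands on C1, next to O2 and C8; the trifluoromethoxy group stands on C6, next to C9 and C4. C4, C8 and C9 carry hydrogens alone.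

In this step C8-C4 forms and O2-C9 breaks. C1-O2 rises to a double bond, and C9-C6 rises to a double bond. C8-C1 drops to a single bond, and C6-C4 drops to a single bond. No hydrogen moves, and the product is an isomer of the reactant.

The product is `C=C(CCC(=O)OC)OC(F)(F)F`, or with labels `CO[C:1](=[O:2])[CH2:8][CH2:4][C:6](OC(F)(F)F)=[CH2:9]`. C1 is now the carbon of a methyl ester: O2 is its carbonyl oxygen, the methoxy group is still on it, and C8 is attached to it. C8 and C4 are two methylene carbons in a row, linking the ester carbon to C6. C6 still carries the trifluoromethoxy group, and C9 is now the terminal methylene carbon on C6. Neither end of the reaction has a ring as drawn.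

This reaction's class has a card, which rests on 33 reactions of our own computing; each is, as drawn, a Claisen-type [3,3]-sigmatropic rearrangement of an allyl vinyl or allyl aryl ether, sulfide or amine, and has a path that joins its two ends; all of them are computed here along the path that passes through a boat-shaped saddle point, and start from a 2,5-disubstituted allyl vinyl ether. Energies are electronic energies at ωB97M-V/def2-TZVP//B3LYP-D3(BJ)/def2-SVP in the gas phase; a barrier counts from the minimum at the reactant end of the path. The card's barriers have a median of 26.2 kcal/mol; eight of ten lie between 18.7 kcal/mol and 28.8 kcal/mol. Tried on its own members, each left out in turn, the median of the others misses the calculated barrier by 2.9 kcal/mol on the mean; 55% of these estimates lie within two kcal/mol. The card's estimate for this reaction, made without it, comes to 26.2 kcal/mol. The calculation gives a barrier of 27.0 kcal/mol. Among the card's barriers this one lies inside the span that holds eight of ten. The estimate came out 0.8 kcal/mol too low, a miss smaller than the card's mean error of 2.9 kcal/mol. At the saddle point, C8-C4: between 2.25 Å and 2.55 Å in eight of ten of the card's reactions, 2.49 Å by the card's estimate, 2.47 Å in the calculation; O2-C9: between 1.69 Å and 1.90 Å in eight of ten of the card's reactions, 1.84 Å by the card's estimate, 1.84 Å in the calculation. As judged by how far its bonds have changed, the saddle point is early.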